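Bonds to make and break in `C[N-:5][N+:2]#[C:3]C(F)(F)F.CO[C:1](C)=[CH2:7]>>CO[C@:1]1(C)[N:5](C)[N:2]=[C:3](C(F)(F)F)[CH2:7]1`: C3-C7 forms and N5-C1 forms, C3-N2 drops to a double bond, C7-C1 drops to a single bond, and nothing is cut outright. As drawn, from left to right, this step is a 1,3-dipolar cycloaddition of a nitrile imine to an alkene. Take the left-hand molecule, `C[N-:5][N+:2]#[C:3]C(F)(F)F`, atom by atom. Its working part is the open chain C3, N2, N5, with no hydrogen on any of these atoms. C3 carries the trifluoromethyl group and is triply bonded to N2. N2 has the formal plus charge and two neighbours, C3 and N5. N5 has the formal minus charge and carries a methyl group, so as drawn the molecule is neutral overall, with its two charges on adjacent nitrogens. The other molecule, `[CH2:7]=[C:1](C)OC`, has one carbon-carbon double bond between C1 and C7. C1 is the substituted end: it carries a methoxy group, attached through oxygen, and a methyl group. C7 is the methylene end, with two hydrogens and nothing else. The labels fix the pairing of the ends: the carbon end of the chain, C3, goes to the methylene end C7, and the nitrogen end, N5, goes to the substituted carbon C1. The product, `CO[C@@:1]1(C)[CH2:7][C:3](C(F)(F)F)=[N:2][N:5]1C`, has a new ring of five atoms, C1, N5, N2, C3 and C7, and no formal charges. C1 now bears methoxy, methyl, N5 and C7, and is a stereocentre drawn as one configuration; N5 bears its methyl group, N2 and C1; C3 bears the trifluoromethyl group, and C7 links it to C1.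

Both barriers are electronic energies in the gas phase, counted from the complex of the two partners, on geometries from B3LYP-D3(BJ)/def2-SVP. The two molecules first bind to a complex that lies 8.5 kcal/mol below them at B3LYP-D3(BJ)/def2-SVP; the saddle point lies above that complex and 0.1 kcal/mol below the separated molecules: hence the barriers here count from the complex. One caution: in a basis of this size each partner borrows the other's basis functions once the two are close, which lowers the complex and the transition state by a few kcal/mol against the separated molecules (basis-set superposition). The barrier of this step: 8.4 kcal/mol at B3LYP-D3(BJ)/def2-SVP; 8.5 kcal/mol at B3LYP-D3(BJ)/def2-TZVP; the move, +0.1 kcal/mol. Its class, 285 steps computed alike, has a median of +0.7 kcal/mol for that change, with eight of ten from +0.1 kcal/mol to +1.5 kcal/mol: this step lies at the lower edge of that span. For a next step of this class computed alike: add the class's median to the barrier at B3LYP-D3(BJ)/def2-SVP and allow for 0.8 kcal/mol: in eight of ten or more of these steps the sum lay that near the barrier at B3LYP-D3(BJ)/def2-TZVP. For this step too the sum came within the allowance: 9.1 kcal/mol, 0.6 kcal/mol from its barrier at B3LYP-D3(BJ)/def2-TZVP; without the median added the miss is 0.1 kcal/mol; this step is one of the 285 steps counted.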